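Read from the drawing, `CO/[CH:2]=[CH:7]/[CH:6]=[CH:8]/C` bears a methoxy group on C2 and a methyl group on C8, and `FC[CH:1]=[O:9]` bears a fluoromethyl group on C1, the carbonyl carbon. The whole reaction of this fluoro member is `CO/[CH:2]=[CH:7]/[CH:6]=[CH:8]/C.FC[CH:1]=[O:9]>>CO[C@@H:2]1[CH:7]=[CH:6][C@H:8](C)[O:9][C@H:1]1CF`. Two bonds form, C2-C1 and C8-O9; C1-O9 drops to a single bond, as do C2-C7 and C6-C8, and C7-C6 rises to a double bond. The difluoromethyl member keeps the same diene and replaces the aldehyde with `FC(F)C[CH:1]=[O:9]`. The one change lies in the chain on C1, an atom that gains a bond: in the fluoro member fluorine stands on the carbon next to C1, and in the difluoromethyl member that carbon is a methylene that carries the difluoromethyl group. No reacting atom bears a fluorine in either member.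

The forecaster pictured the diene as the electron source and the carbonyl as the acceptor. It reasoned that the barrier should fall as the carbonyl became a better acceptor. The forecaster argued that each fluorine would pull electron density through the saturated chain and lower the empty carbonyl orbital. It expected two fluorines to do this more strongly than one. The forecaster expected the difluoromethyl member to have the lower barrier and guessed a size for the gap.

The setting, unless another is named: electronic energy, ωB97M-V/def2-TZVP//B3LYP-D3(BJ)/def2-SVP, the gas phase, with a barrier measured from the separated molecules. On the direction of the effect, the blind forecast that the difluoromethyl member would have the lower barrier holds: the barrier in electronic energy above the separated molecules at ωB97M-V/def2-TZVP//B3LYP-D3(BJ)/def2-SVP in the gas phase for the difluoromethyl member, 24.2 kcal/mol, is lower than that for the fluoro member, 25.8 kcal/mol. The blind forecast of 1.5 kcal/mol for the gap by which the difluoromethyl member would lie below the other, both barriers taken in electronic energy above the separated molecules at ωB97M-V/def2-TZVP//B3LYP-D3(BJ)/def2-SVP in the gas phase, came out 0.1 kcal/mol too small, which counts as a hit. Stated from one member to the other, the barrier in electronic energy above the separated molecules at ωB97M-V/def2-TZVP//B3LYP-D3(BJ)/def2-SVP in the gas phase of the difluoromethyl member lies 1.6 kcal/mol below that of the fluoro member.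

Each transition state is exo, and its reacting atoms form a ring of six atoms. The bond orders are of Wiberg's kind, in the IAO basis and the charges are IAO charges, at B3LYP-D3(BJ)/def2-SVP. The transition state is central in both members. The changed chain stands on C1. The bonds to ask about are then C2-C1, at that atom, and C8-O9, at its oxygen partner. For these bonds and the neighbouring carbons, the two members are about the same in the share of its change in bond order that C2-C1 has made, the share of its change in bond order that C8-O9 has made, the charge on C2, the charge on C8 and the charge on C1, all at the transition state. The atom still open is the carbonyl oxygen O9, where the charge on O9 at the transition state of the difluoromethyl member, -0.47 e, is more negative than that at the transition state of the fluoro member, -0.44 e.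

The step ends in `CO[C@@H]1C=C[C@H](C)O[C@H]1CF` for the fluoro member and `CO[C@@H]1C=C[C@H](C)O[C@H]1CC(F)F` for the difluoromethyl member. Between the two sides of each reaction, the reaction energy in electronic energy between the separate, relaxed molecules of the two sides at ωB97M-V/def2-TZVP//B3LYP-D3(BJ)/def2-SVP in the gas phase for the fluoro member, -25.6 kcal/mol, and that for the difluoromethyl member, -25.1 kcal/mol, are about the same. For the level that supplied the geometries, the barrier in electronic energy above the separated molecules at B3LYP-D3(BJ)/def2-SVP in the gas phase for the fluoro member, 20.2 kcal/mol, is higher than that for the difluoromethyl member, 17.3 kcal/mol.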